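Look first at what the drawings give you. The diene `CC[C:3]1=[CH:1][CH:8]=[CH:5]C1` is a ring of five carbons with an ethyl group on C3, one of its two termini, and a hydrogen on the other terminus, C5. A ring methylene links those two termini, and C1 and C8 between them carry hydrogen alone. The aldehyde `C[CH:9]=[O:2]` has a methyl group and a hydrogen on C9, and O2 carries no substituent at all.

Which bonds have to form? You have two ways to lay the aldehyde across the diene. On the ortho paths C3-C9 and C5-O2 form: `CC[C:3]1=[CH:1][CH:8]=[CH:5]C1.C[CH:9]=[O:2]>>CC[C@@:3]12C[C@@H:5]([CH:8]=[CH:1]1)[O:2][C@@H:9]2C`. On the meta paths C5-C9 and C3-O2 form: `CC[C:3]1=[CH:1][CH:8]=[CH:5]C1.C[CH:9]=[O:2]>>CC[C@:3]12C[C@H:5]([CH:8]=[CH:1]1)[C@H:9](C)[O:2]2`. On all of them C1-C8 rises to a double bond, and C3-C1, C8-C5 and C9-O2 drop to single bonds. The ring methylene stays behind as a one-atom bridge between C3 and C5. In the ortho products C9 is bonded to C3, so the carbons bearing methyl and ethyl are neighbours, while in the meta products O2 is bonded to C3. Each way comes under two names, endo and exo, and the reacting atoms form a ring of six atoms at every transition state. The ortho pair ends in `CC[C@]12C=C[C@H](C1)O[C@@H]2C` on the exo path and `CC[C@]12C=C[C@H](C1)O[C@H]2C` on the endo path. The meta pair ends in `CC[C@@]12C=C[C@@H](C1)[C@H](C)O2` on the endo path and `CC[C@@]12C=C[C@@H](C1)[C@@H](C)O2` on the exo path.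

What would you predict from these drawings alone? The forecaster reasoned that C9 would be the electrophilic end of the aldehyde. It reasoned that the ethyl group would push frontier-orbital density toward the far terminus C5. The forecaster expected that the carbon-carbon bond would form at C5 and that O2 would close onto C3. The ortho paths would set the methyl on C9 next to the ethyl on C3, and they would put C9 on the less nucleophilic end. Both ortho transition states should lie clearly higher. The forecaster expected that the methyl on C9 would gain attractive contact with the ring on an endo path, and that this effect would be small beside the regiochemical split. The forecaster judged that the barriers would rise in the order endo meta, exo meta, endo ortho, exo ortho.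

Energies are given in electronic energy at ωB97M-V/def2-TZVP//B3LYP-D3(BJ)/def2-SVP in the gas phase, unless something else is named, and a barrier is counted from the separated molecules. For the four barriers in the calculation, the blind forecast that the barriers would rise in the order the endo meta path, the exo meta path, the endo ortho path and the exo ortho path holds: in rising order of the barrier in electronic energy above the separated molecules at ωB97M-V/def2-TZVP//B3LYP-D3(BJ)/def2-SVP in the gas phase: the endo meta path, 18.5 kcal/mol; the exo meta path, 19.8 kcal/mol; the endo ortho path, 21.3 kcal/mol; the exo ortho path, 23.6 kcal/mol.

What about the two meta paths on their own? The endo meta path is favoured over the exo meta path, of the paths computed, and the barrier in electronic energy above the separated molecules at ωB97M-V/def2-TZVP//B3LYP-D3(BJ)/def2-SVP in the gas phase of the exo meta path lies 1.3 kcal/mol above that of the endo meta path. Across the regiochemical fork, the barrier in electronic energy above the separated molecules at ωB97M-V/def2-TZVP//B3LYP-D3(BJ)/def2-SVP in the gas phase of the endo ortho path lies 2.8 kcal/mol above that of the endo meta path. For the pair that differs in both respects, the barrier in electronic energy above the separated molecules at ωB97M-V/def2-TZVP//B3LYP-D3(BJ)/def2-SVP in the gas phase of the endo meta path lies 5.1 kcal/mol below that of the exo ortho path.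

Now step inside the transition states, with one note on the measures: charges are IAO charges and bond orders are Wiberg bond orders in the IAO basis, at B3LYP-D3(BJ)/def2-SVP. Where on the path do they stand? The transition state is central in all four paths. How far have the new bonds come? Start with the ortho paths. On average the two forming bonds stand at 47% of their change in bond order at the transition state of the exo ortho path, and on average the two forming bonds stand at 46% of their change in bond order at the transition state of the endo ortho path. Now the meta paths. On average the two forming bonds stand at 44% of their change in bond order at the transition state of the endo meta path, and on average the two forming bonds stand at 44% of their change in bond order at the transition state of the exo meta path. How evenly do the two new bonds move? In rising order of the synchronicity at the transition state: the exo meta path, 0.78, and the endo meta path, 0.80, about the same; the endo ortho path, 0.88, and the exo ortho path, 0.88, about the same. And which of them has come further on the meta paths? C5-C9 is further along than C3-O2 at the transition state of the endo meta path, and at the transition state of the exo meta path, C5-C9 is further along than C3-O2.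

Next, look at the charges, starting from the diene termini. The exo pair gives you one path from each side of the fork. The diene termini show 0.00 e on C3 at the transition state of the exo ortho path and 0.01 e on C5. They show -0.15 e on C5 at the transition state of the exo meta path and 0.16 e on C3. Now move to the aldehyde oxygen. On the ortho side O2 carries -0.47 e on O2 at the transition state of the exo ortho path and -0.46 e on O2 at the transition state of the endo ortho path. On the meta side O2 carries -0.49 e on O2 at the transition state of the endo meta path and -0.50 e on O2 at the transition state of the exo meta path.

Does the charge on O2 go along with the barrier here?

Among the four paths, in every pair that differs in both, the lower barrier in electronic energy above the separated molecules at ωB97M-V/def2-TZVP//B3LYP-D3(BJ)/def2-SVP in the gas phase goes with the more negative charge on O2 at the transition state; in three further pairs the barrier differs though that charge does not.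

Your last stop is the far side of the reaction, the products. Set against the separated molecules, in rising order of the reaction energy in electronic energy between the separate, relaxed molecules of the two sides at ωB97M-V/def2-TZVP//B3LYP-D3(BJ)/def2-SVP in the gas phase: the endo meta path, -13.2 kcal/mol, and the exo meta path, -13.1 kcal/mol, about the same; the endo ortho path, -10.9 kcal/mol, and the exo ortho path, -10.4 kcal/mol, about the same.

Does the reaction energy go along with the barrier here?

Among the four paths, in every pair that differs in both, the lower barrier in electronic energy above the separated molecules at ωB97M-V/def2-TZVP//B3LYP-D3(BJ)/def2-SVP in the gas phase goes with the lower reaction energy between the separate, relaxed molecules of the two sides; in two further pairs the barrier differs though the reaction energy does not.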